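Student: If I know the median barrier of a class of reactions, can I take it as the barrier of one member?

How far can a class's median stand in for one of its members? Let us work it through on one case, starting from the drawings alone. The two reactants are `O[C:6](O)=[O:7]` and `C/[CH:9]=[CH:1]\N`, and the product is `C[C@H:9]1[O:7][C:6](O)(O)[C@H:1]1N`. In the first reactant, C6 carries two hydroxyl groups and a double bond to O7. In the second, C9 bears a methyl group and C1 an amino group, and the two carbons are joined by a double bond. The product is a ring of four atoms: C9, O7, C6 and C1. To get there, C1-C6 forms and C9-O7 forms. In the drawings, C1-C9 drops to a single bond and C6-O7 drops to a single bond. At the transition state the reacting atoms form a ring of four atoms.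

How high is the climb? A convention is needed before we speak of energies: the level is ωB97M-V/def2-TZVP//B3LYP-D3(BJ)/def2-SVP in the gas phase and the energies are given in electronic energy, unless something else is named; a barrier is counted from the complex of the two partners. For this reaction the calculation finds a 73.0 kcal/mol barrier in electronic energy above the complex of the two partners at ωB97M-V/def2-TZVP//B3LYP-D3(BJ)/def2-SVP in the gas phase. Across the whole path it gives a reaction energy of 20.1 kcal/mol in electronic energy between the minima at the two ends of the path at ωB97M-V/def2-TZVP//B3LYP-D3(BJ)/def2-SVP in the gas phase. As for where the top lies along the path, the saddle point is early.

Now put that result aside and ask what somebody holding only the class statistics had in hand. What makes the class, and over what is it counted?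

What makes these reactions one class: C1-C6 and C9-O7 form, and C1-C9 and C6-O7 change their bond order; two reactant molecules; the RGD1 data set, computed anew at B3LYP-D3(BJ)/def2-SVP. Nothing else is shared by rule. The numbers of the class are counted over 40 of the reactions of this class from the RGD1 data set that we have computed anew, each with a path of our own that joins its two ends.

The anchor is a median barrier of the class of 58.0 kcal/mol in electronic energy above the complex of the two partners. Beside it stands a 10th-percentile barrier of the class of 35.1 kcal/mol, which tells you something of the spread. On the energy between the ends, the statistics show a median reaction energy of the class of 8.9 kcal/mol in electronic energy.

What does the card say for our case when our case is kept out of the count? Here the class card's estimate of 57.3 kcal/mol for the barrier in electronic energy above the complex of the two partners at ωB97M-V/def2-TZVP//B3LYP-D3(BJ)/def2-SVP in the gas phase, made without this reaction, came out 15.7 kcal/mol too low. How good is this kind of estimate across the counted reactions? The test yields a mean absolute error of 12.3 kcal/mol for the card's own estimate of the barrier in electronic energy (the median of the other members), each member left out in turn. In the same test, for 5% of the members the left-out estimate lies within two kcal/mol of the calculated barrier.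

The same question can be put to the geometry. Where do the forming bonds stand at the saddle points? The counted transition states show a 10th-percentile C1-C6 length of 1.68 Å at the transition states of the class and a 90th-percentile C1-C6 length of 2.07 Å. For the carbon-carbon bond of our reaction, the class card's estimate of 1.83 Å for C1-C6 at the transition state, made without this reaction, came out 0.14 Å too short. For the carbon-oxygen bond, the class card's estimate of 2.14 Å for C9-O7 at the transition state, made without this reaction, came out 0.14 Å too long. The optimised saddle point of this reaction itself has 1.97 Å for C1-C6 and 2.00 Å for C9-O7 at the transition state.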